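`C[C:9]#[N+:3][S-:5].C/[CH:1]=[N:4]/c1ccc(Cl)cc1`

Notes to self. Bonds to make: C9-C1 and S5-N4, with none to break outright, in `C[C:9]#[N+:3][S-:5].C/[CH:1]=[N:4]/c1ccc(Cl)cc1>>C[C:9]1=[N:3][S:5][N:4](c2ccc(Cl)cc2)[C@H:1]1C`. In the left-hand molecule C9 carries a methyl group and N3 sits between C9 and S5, with a formal plus on N3 and a formal minus on S5. In the right-hand molecule C1 carries a methyl group and a hydrogen, and N4 carries the para-chlorophenyl ring. C1-N4 drops to a single bond, and C9-N3 goes from triple to double as drawn. The product `CC1=NSN(c2ccc(Cl)cc2)[C@H]1C` has a five-membered ring, and both formal charges are gone.

The step drawn here, read from left to right, is a 1,3-dipolar cycloaddition of a nitrile sulfide to an imine. This way round is computed here as a rival to the other one; whether partners of these two kinds take it in an experiment is not said here.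

What I need from this step is one height, and that is where it gets slippery: one saddle point, several correct numbers. Which kind of energy do I quote? How far does each change of kind move the number? From which zero do I count?

Convention for these notes: barriers are counted from the separated molecules; unless something else is named they are given in electronic energy, in the gas phase, at ωB97M-V/def2-TZVP//B3LYP-D3(BJ)/def2-SVP. On that footing the calculation assigns the step a barrier in electronic energy above the separated molecules at ωB97M-V/def2-TZVP//B3LYP-D3(BJ)/def2-SVP in the gas phase that comes to 17.6 kcal/mol.

Now the kinds of energy, one at a time. Zero-point energy is the vibrational energy that a molecule keeps even in its lowest vibrational state. With that term included, the step shows a barrier in electronic energy with zero-point energy above the separated molecules at ωB97M-V/def2-TZVP//B3LYP-D3(BJ)/def2-SVP in the gas phase that comes to 18.6 kcal/mol. Enthalpy is next, and here the step has a barrier in enthalpy above the separated molecules at ωB97M-V/def2-TZVP//B3LYP-D3(BJ)/def2-SVP in the gas phase that comes to 18.0 kcal/mol.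

Then comes free energy, with a barrier in free energy (harmonic, 1 atm) above the separated molecules at ωB97M-V/def2-TZVP//B3LYP-D3(BJ)/def2-SVP in the gas phase that comes to 30.3 kcal/mol. Going from electronic energy to free energy (harmonic, 1 atm) at B3LYP-D3(BJ)/def2-SVP in the gas phase raises the barrier, counted from the separated molecules, by 12.7 kcal/mol. For the low modes I note a barrier in free energy (low modes after Grimme, 1 atm) above the separated molecules at ωB97M-V/def2-TZVP//B3LYP-D3(BJ)/def2-SVP in the gas phase that comes to 31.3 kcal/mol. The standard state is the last switch. Here the harmonic treatment shows a barrier in free energy (harmonic, 1 M) above the separated molecules at ωB97M-V/def2-TZVP//B3LYP-D3(BJ)/def2-SVP in the gas phase that comes to 28.4 kcal/mol. The low-mode treatment shows a barrier in free energy (low modes after Grimme, 1 M) above the separated molecules at ωB97M-V/def2-TZVP//B3LYP-D3(BJ)/def2-SVP in the gas phase that comes to 29.4 kcal/mol.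

All of these count from the separated molecules. Where else can the count begin? A second zero carries a barrier in electronic energy above the complex of the two partners at ωB97M-V/def2-TZVP//B3LYP-D3(BJ)/def2-SVP in the gas phase that comes to 26.7 kcal/mol. In free energy the same zero carries a barrier in free energy (low modes after Grimme, 1 M) above the complex of the two partners at ωB97M-V/def2-TZVP//B3LYP-D3(BJ)/def2-SVP in the gas phase that comes to 28.2 kcal/mol. Counted from the complex of the two partners the barrier in electronic energy at B3LYP-D3(BJ)/def2-SVP in the gas phase is 11.3 kcal/mol higher than counted from the separated molecules. Keep basis-set superposition in mind: with a double-zeta basis, partners that sit close use each other's basis functions, so the complex and the saddle point both come out a few kcal/mol too low relative to the separated molecules.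

Where does the step lead? The path has a reaction energy of -13.0 kcal/mol in electronic energy between the minima at the two ends of the path at B3LYP-D3(BJ)/def2-SVP in the gas phase. The step shows a reaction energy of -23.3 kcal/mol in electronic energy between the minima at the two ends of the path at ωB97M-V/def2-TZVP//B3LYP-D3(BJ)/def2-SVP in the gas phase.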